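Both paths begin with the same two molecules, the nitrone `c1ccc([N+:4](=[CH2:3])[O-:8])cc1` and the terminal alkyne `N#CC[C:6]#[CH:1]`. In the nitrone, N4 carries a phenyl ring, the oxygen O8 and the methylene end C3, with a formal positive charge on N4 and a formal negative charge on O8. In the alkyne, C6 carries a methylene group that ends in a cyano group, and C1 carries the terminal hydrogen. Each path adds the unit C3, N4, O8 across C6-C1 and closes a ring of five atoms: C3, N4, O8 and the two alkyne carbons. C3-N4 drops to a single bond, and the formal charges disappear. C6-C1, triple in the alkyne, stands as a double bond in the ring. Two bonds form on each path, and the paths part at the question of which end of the nitrone meets which alkyne carbon.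

The substituted carbon at carbon path is `c1ccc([N+:4](=[CH2:3])[O-:8])cc1.N#CC[C:6]#[CH:1]>>N#CC[C:6]1=[CH:1][O:8][N:4](c2ccccc2)[CH2:3]1`. Here C3-C6 and O8-C1 form, and the ring has the side chain on the carbon bonded to C3. The substituted carbon at oxygen path is `c1ccc([N+:4](=[CH2:3])[O-:8])cc1.N#CC[C:6]#[CH:1]>>N#CC[C:6]1=[CH:1][CH2:3][N:4](c2ccccc2)[O:8]1`. Here C3-C1 and O8-C6 form, and the side chain stands on the carbon bonded to O8. The two products are isomers. Which pairing of ends has the lower barrier, and by how much? How do the charges on the reacting atoms compare between the two transition states? Which of the two rings lies lower in energy?

Take the substituted carbon at carbon path up to its transition state. The reacting atoms there form a ring of five atoms, with C3-C6 and O8-C1 as the forming bonds. On the substituted carbon at oxygen path the reacting atoms again form a ring of five atoms, now with C3-C1 and O8-C6 as the forming bonds. Charges are IAO charges and bond orders are Wiberg bond orders in the IAO basis, at B3LYP-D3(BJ)/def2-SVP. How far along the path do these saddle points stand? The transition state is early in both paths.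

How high are the two barriers? Here the level is ωB97M-V/def2-TZVP//B3LYP-D3(BJ)/def2-SVP in the gas phase, energies are told in electronic energy and a barrier is measured from the separated molecules, save where something else is named. Going from the substituted carbon at oxygen path to the substituted carbon at carbon path raises the barrier in electronic energy above the separated molecules at ωB97M-V/def2-TZVP//B3LYP-D3(BJ)/def2-SVP in the gas phase by 2.8 kcal/mol, from 6.3 kcal/mol to 9.1 kcal/mol. The substituted carbon at oxygen path is favoured over the substituted carbon at carbon path, of the paths computed.

What sets the two transition states apart? The two paths are about the same in the mean share of their change in bond order that the two forming bonds have made, the charge on C3 and the synchronicity, all at the transition state. The charges remain to compare, and the carbon that meets O8 differs between the paths: it is C1 on the substituted carbon at carbon path and C6 on the substituted carbon at oxygen path. For the pairing of C3 with C6, the optimised structure has a charge of -0.43 e on O8 at the transition state of the substituted carbon at carbon path, a charge of -0.09 e on C6 and a charge of -0.14 e on C1. For the pairing of C3 with C1, the optimised structure has a charge of -0.45 e on O8 at the transition state of the substituted carbon at oxygen path, a charge of -0.24 e on C1 and a charge of 0.02 e on C6.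

Now the two isomeric rings. For the finished products, the reaction energy in electronic energy between the separate, relaxed molecules of the two sides at ωB97M-V/def2-TZVP//B3LYP-D3(BJ)/def2-SVP in the gas phase on the substituted carbon at oxygen path, -57.1 kcal/mol, is lower than that on the substituted carbon at carbon path, -55.2 kcal/mol. A second pair of barriers stands beside the first, and the barrier in electronic energy above the separated molecules at B3LYP-D3(BJ)/def2-SVP in the gas phase on the substituted carbon at carbon path, 3.8 kcal/mol, is higher than that on the substituted carbon at oxygen path, 1.1 kcal/mol.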